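Notes on this one, with the structures in front of me. In `O=[C:3]1[CH:1]=[C:7](Cl)[C@H:6]1Br>>O=[C:3]=[CH:1]/[C:7](Cl)=[CH:6]\Br` as drawn, a bromine sits on C6, a chlorine on C7 and the carbonyl oxygen on C3, and C3 is a ring neighbour of C6. The step drawn here, read from left to right, is an electrocyclic ring opening of a cyclobutenone to a vinylketene.

The reactant `O=[C:3]1[CH:1]=[C:7](Cl)[C@H:6]1Br` is a four-membered carbon ring with a ketone and one carbon-carbon double bond in it. Walking round the ring: C3 is the carbonyl carbon, bonded to C1 and to C6. C1 carries one hydrogen and is double-bonded to C7. C7 carries the chlorine and has no hydrogen, and it is single-bonded to C6. C6 carries the bromine and one hydrogen; it is the one saturated carbon of the ring, and it is drawn with a defined configuration. The two halogens therefore stand on neighbouring ring atoms.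

Now the bond changes. C3-C6 breaks, the single bond between the carbonyl carbon and the bromine-bearing carbon. No bond forms between atoms that were apart in the reactant. Three bonds change order along the chain that is left: C3-C1 rises to a double bond, C1-C7 drops to a single bond, and C7-C6 rises to a double bond. The bonds to oxygen, chlorine, bromine and hydrogen stay as drawn, and both sides have the same atoms.

The product `O=[C:3]=[CH:1]/[C:7](Cl)=[CH:6]\Br` is an open chain with no ring. What is new in it is the ketene unit, with C3 double-bonded to both the oxygen and C1, and the alkene C7-C6, which has the chlorine at one end and the bromine at the other. C6 is now an alkene carbon, and its stereocentre is gone.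

B3LYP-D3(BJ)/def2-SVP for energies, geometries and harmonic frequencies alike, an ideal gas at 298.15 K and 1 atm; in this class one molecule passes through the saddle point, and barriers count from the reactant at its lowest located minimum. Added here are the changes in zero-point energy and thermal enthalpy and the entropy term, which is minus the temperature times the change in entropy. 28.7 kcal/mol in electronic energy, 27.0 kcal/mol in free energy: a correction of -1.7 kcal/mol. The entropy term alone comes to -0.1 kcal/mol: a single molecule keeps its translation and nearly all its rotation on the way to the saddle point. In the 606 reactions counted for this class the median correction is -1.8 kcal/mol, four in five from -2.4 kcal/mol to -1.3 kcal/mol; here it lies inside that range. Among these reactions a correction of -1.8 kcal/mol brought the electronic barrier to the one in free energy, within a margin of 0.6 kcal/mol, in at least four cases in five. Here: 26.9 kcal/mol with the median correction, 27.0 kcal/mol by the calculation: 0.1 kcal/mol apart, inside the margin.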